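Let us walk this one from the start, with every bond still as drawn. You have two molecules. One is `C/[N+:9]([CH2-:4])=[CH:1]/C#N`: a positively charged nitrogen N9 carrying a methyl group, with a negatively charged methylene carbon C4 on one side and, on the other side, the carbon C1 that bears the cyano group. The other is `C/[CH:2]=[CH:3]/C=O`: an alkene in which C2 carries a methyl group and C3 carries the aldehyde group. The product is `C[N:9]1[CH2:4][C@@H:2](C)[C@H:3](C=O)[C@H:1]1C#N`, a five-membered ring made of one nitrogen and four carbons.

Which bonds have to change to get there? Read them off the drawings. C1-C3 forms. C4-C2 forms. C3-C2, the alkene bond, drops to a single bond, and so does N9-C1. The three-atom unit C4, N9, C1 supplies three ring atoms and the alkene supplies the other two, so the ring closes at both ends of each partner. The calculated saddle point has the endo shape, with the aldehyde's carbonyl group s-cis to the alkene bond.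

Now the open questions. Do the two new bonds change as a pair or one by one? Where on the path does the transition state lie? How high is the climb?

Two conventions are needed here. On the energies: unless something else is named, an energy here is an electronic energy at B3LYP-D3(BJ)/def2-SVP in the gas phase, and a barrier is counted from the complex of the two partners. On the bonds: the bond orders are of Wiberg's kind, in the IAO basis.

Go to the top of the energy profile and look at the two gaps that must close, from the cyano-bearing carbon to the aldehyde-bearing carbon, and from the methylene carbon to the methyl-bearing carbon. In the calculation, at 25% of the stretch of the path in which the bonds change the electronic energy at B3LYP-D3(BJ)/def2-SVP in the gas phase is 3.0 kcal/mol above the complex of the two partners, with C1-C3 at 2.71 Å (bond order 0.13), C4-C2 at 2.24 Å (0.33). Where is the saddle point, then? You have just been standing on it: the transition state lies at 25% of the stretch of the path in which the bonds change.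

How high is that? The path's own level gives a barrier of 3.0 kcal/mol in electronic energy above the complex of the two partners at B3LYP-D3(BJ)/def2-SVP in the gas phase. A single-point energy on the same geometries gives a barrier of 5.1 kcal/mol in electronic energy above the complex of the two partners at ωB97M-V/def2-TZVP//B3LYP-D3(BJ)/def2-SVP in the gas phase.

Next, move to the product end of the stretch. What is there to look at? The same two carbon-carbon distances with their bond orders, and the energy that goes with them. Compare both with what you saw at the top, and do the comparing yourself. The computed path shows that at 98% of the stretch of the path in which the bonds change the electronic energy at B3LYP-D3(BJ)/def2-SVP in the gas phase is 30.2 kcal/mol below the complex of the two partners, with C1-C3 at 1.72 Å (bond order 0.82), C4-C2 at 1.56 Å (0.96).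

That leaves the question of sequence, which you asked at the outset when all you had was two drawings and two gaps. The answer comes from following both bond orders over the whole stretch: along the path C4-C2 changes before C1-C3.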